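How high is the barrier when this ring gives up carbon dioxide, and what does its transition state look like?

The forecaster pictured a single event in which the ring would split into two molecules at once. Let us read the drawing with that thought in mind.

The reactant is `O=[C:6]1[CH2:3][CH:5]=[C:1](c2ccoc2)[CH2:8][O:4]1`, a six-membered ring. C6 carries the carbonyl oxygen and is bonded to the ring oxygen O4 and to the methylene carbon C3. C3 is bonded to C5, C5 is double-bonded to C1, and C1 bears the furan ring. The methylene carbon C8 joins C1 to O4 and closes the ring. On the other side of the arrow stand carbon dioxide and the diene `[CH2:3]=[CH:5][C:1](=[CH2:8])c1ccoc1`. Two bonds must break, C3-C6 and C8-O4. C3-C5 and C1-C8 rise to double bonds, C5-C1 drops to a single bond, and O4-C6 rises to a double bond.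

The step drawn here, read from left to right, is a retro-hetero-Diels-Alder loss of carbon dioxide from a 3,6-dihydro-2-pyranone to a diene.

The forecaster reasoned that breaking two sigma bonds in the ring would be the main cost of the step. The forecaster argued that the allyl system carrying the furan ring would let the carbon-oxygen bond take on polar character, so that bond should stretch the more of the two. It expected both bonds to stand past their normal lengths and still short of rupture, and it pictured a central transition state. A figure for the barrier and two lengths would come from that reasoning.

Now the height of the step. Energies are given in free energy (harmonic, 1 atm) at ωB97X-D/def2-SVP//B3LYP-D3(BJ)/def2-SVP in the gas phase, unless something else is named, and a barrier is counted from the reactant at its lowest located minimum. For this loss of carbon dioxide, the calculation gives a 47.5 kcal/mol barrier in free energy (harmonic, 1 atm) above the reactant at its lowest located minimum at ωB97X-D/def2-SVP//B3LYP-D3(BJ)/def2-SVP in the gas phase. The blind forecast of 38.0 kcal/mol for the barrier in free energy (harmonic, 1 atm) above the reactant at its lowest located minimum at ωB97X-D/def2-SVP//B3LYP-D3(BJ)/def2-SVP in the gas phase came out 9.5 kcal/mol too low. Over the whole step the calculation finds a reaction energy of -6.5 kcal/mol in free energy (harmonic, 1 atm) between the separate, relaxed molecules of the two sides at ωB97X-D/def2-SVP//B3LYP-D3(BJ)/def2-SVP in the gas phase.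

Next comes the geometry, one breaking bond at a time. Begin with the carbon-carbon bond, which has C3-C6 at 1.52 Å at the reactant end of the path and C3-C6 at 1.79 Å at the transition state. The forecast of 2.15 Å for C3-C6 came out 0.36 Å too long. The carbon-oxygen bond is the other one, with C8-O4 at 1.42 Å at the reactant end of the path and C8-O4 at 2.16 Å at the transition state. The forecast of 2.25 Å for C8-O4 came out 0.09 Å too long, which counts as a hit.

Lengths tell one part of the story, and bond orders tell the other. By bond order is meant the Wiberg bond order in the IAO basis, by charge the IAO charge, at B3LYP-D3(BJ)/def2-SVP. The optimised structure of the saddle point carries a bond order of 0.59 for C3-C6 at the transition state and a bond order of 0.30 for C8-O4. Around the ring, the same structure has a bond order of 1.32 for C3-C5, a bond order of 1.44 for C1-C8 and a bond order of 1.52 for O4-C6. Beside them stands a bond order of 1.37 for C5-C1.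

How far have the two breaking bonds come? C3-C6 has covered 38% of the way to its product bond order, and C8-O4 has covered 69% of the way to its product bond order. At the transition state, C8-O4 is further along than C3-C6. The two breaking bonds have made 54% of their change in bond order on average at the transition state.

That leaves the look of the saddle point as a whole. The blind forecast that the transition state would be central holds: the transition state is central. For steps of this kind the more reliable ωB97M-V/def2-TZVP puts the reaction energy about 4 kcal/mol lower than ωB97X-D/def2-SVP does, which would make it about -10 kcal/mol in free energy for this step.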